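In `[F:3][C:6][F:7].CC[C:8]#[C:9]c1ccc(C#N)cc1>>CC[C:8]1=[C:9](c2ccc(C#N)cc2)[C@:6]1([F:3])[F:7]`, two bonds have to be made, C6-C8 and C6-C9, C8-C9 drops to a double bond, and the count of bonds to be broken is zero.

The step drawn here, read from left to right, is an addition of a singlet carbene to an alkyne (a cyclopropene forms).

The left side holds two separate molecules. One is difluorocarbene, a lone carbon, C6, bonded to F3 and F7 and to nothing else, drawn with no formal charge. The other is an open-chain alkyne whose triple bond joins C8 to C9. An ethyl group stands on C8, attached through its methylene end. C9 carries a benzene ring, bonded through one ring carbon, and a cyano group sits on the ring carbon para to that one. Neither alkyne carbon bears a hydrogen, and the two bear different groups.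

The right side holds one molecule, a cyclopropene, and its new carbocycle has three members. It stands beside the benzene ring, joined to it by a single bond. C6 is the saturated corner of this ring: it has two bonds on the left and four on the right, to F3, F7, C8 and C9. C8 and C9 are the two alkene carbons of the product, each bonded to three atoms.

One set of geometries, optimised at B3LYP-D3(BJ)/def2-SVP, serves both levels; a reaction energy is the difference between the separate, relaxed molecules of the two sides; the comparison is of electronic energies in the gas phase.

This step's reaction energy reads -52.2 kcal/mol at B3LYP/def2-SVP and -56.6 kcal/mol at B3LYP-D3(BJ)/def2-SVP: a shift of -4.4 kcal/mol.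

For this class (239 counted steps), the shift has a median of -4.7 kcal/mol, eight of ten from -7.8 kcal/mol to -3.3 kcal/mol; this step is among those counted and lies inside that span.

On a further step of the class, take 4.7 kcal/mol off its reaction energy at B3LYP/def2-SVP to estimate the one at B3LYP-D3(BJ)/def2-SVP, usually to within 3.1 kcal/mol, that span's farthest reach from its median; the margin tells how well the one level can stand in for the other in this class, not how accurate either is.

Worked on this step, -52.2 kcal/mol less 4.7 kcal/mol makes -56.9 kcal/mol; the calculation at B3LYP-D3(BJ)/def2-SVP has -56.6 kcal/mol, 0.3 kcal/mol away, inside the margin.

How often such an estimate holds was counted on some computed cases of the class; for further cases it may hold less often.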